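Start with what is drawn. The reactant `NC(=O)[C:2]1(N)[O:4][O:7]1` holds a three-membered ring made of one carbon and two oxygens. The ring carbon, C2, carries an amino group and a primary amide group, whose carbonyl carbon is bonded directly to C2. The two ring oxygens, O4 and O7, are joined to each other and each to C2, and neither carries anything else.

The product `N/C([O-])=[C:2](/N)[O+:4]=[O:7]` is an open chain. C2-O7 breaks, while O4 stays on C2 and keeps its link to O7. As drawn, O4 now bears a formal positive charge and a double bond to O7. The old amide oxygen bears the formal negative charge, its double bond to carbon drops to a single bond, and a carbon-carbon double bond runs from C2 to the former carbonyl carbon. Both amino groups are still in place. The whole step is written `NC(=O)[C:2]1(N)[O:4][O:7]1>>N/C([O-])=[C:2](/N)[O+:4]=[O:7]`. At the saddle point the reacting atoms C2, O4 and O7 form a ring of three atoms.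

A bench chemist who reads such a step wants one thing above all. How high is the barrier for opening this ring? And how does that number depend on the level that was chosen? The saddle point and the minima on both sides were optimised at B3LYP-D3(BJ)/def2-SVP, and every other level is a single point on those structures. A word on bookkeeping comes ahead of any energy: barriers are counted from the minimum at the reactant end of the path; unless something else is named they are given in electronic energy, in the gas phase, at B3LYP-D3(BJ)/def2-SVP.

For the ring opening the calculation finds a barrier of 18.5 kcal/mol in electronic energy above the minimum at the reactant end of the path at B3LYP-D3(BJ)/def2-SVP in the gas phase. The open product comes with a 7.3 kcal/mol reaction energy in electronic energy between the minima at the two ends of the path at B3LYP-D3(BJ)/def2-SVP in the gas phase.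

What does the dispersion term contribute here? Leaving it out yields a barrier of 18.9 kcal/mol in electronic energy above the minimum at the reactant end of the path at B3LYP/def2-SVP//B3LYP-D3(BJ)/def2-SVP in the gas phase. Put as a shift, at B3LYP-D3(BJ)/def2-SVP, in electronic energy, the D3(BJ) dispersion term moves the barrier, counted from the minimum at the reactant end of the path, by 0.4 kcal/mol, which counts as about the same.

Next come the two levels with the other basis set. One of them returns a barrier of 24.5 kcal/mol in electronic energy above the minimum at the reactant end of the path at M06-2X/def2-TZVP//B3LYP-D3(BJ)/def2-SVP in the gas phase. The same level assigns the step a 14.1 kcal/mol reaction energy in electronic energy between the minima at the two ends of the path at M06-2X/def2-TZVP//B3LYP-D3(BJ)/def2-SVP in the gas phase. Against the geometry's own level, in electronic energy in the gas phase, the change from B3LYP-D3(BJ)/def2-SVP to M06-2X/def2-TZVP//B3LYP-D3(BJ)/def2-SVP raises the barrier, counted from the minimum at the reactant end of the path, by 6.0 kcal/mol.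

The remaining level has a barrier of 21.7 kcal/mol in electronic energy above the minimum at the reactant end of the path at ωB97M-V/def2-TZVP//B3LYP-D3(BJ)/def2-SVP in the gas phase. For the two ends of the path it comes with a 13.0 kcal/mol reaction energy in electronic energy between the minima at the two ends of the path at ωB97M-V/def2-TZVP//B3LYP-D3(BJ)/def2-SVP in the gas phase. Here, in electronic energy in the gas phase, the change from B3LYP-D3(BJ)/def2-SVP to ωB97M-V/def2-TZVP//B3LYP-D3(BJ)/def2-SVP raises the barrier, counted from the minimum at the reactant end of the path, by 3.2 kcal/mol.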